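How high is the barrier for carrying a carbon chain from an oxygen of a sulfinate over to its sulfur?

The step as drawn is `CC(C)C[S@:2](=O)[O:8][CH2:6][C:3]#[C:7]C>>CC(C)C[S:2](=O)([C:7](C)=[C:3]=[CH2:6])=[O:8]`.

The step drawn here, read from left to right, is a [2,3] rearrangement of a propargyl sulfinate to an allenyl sulfone.

Start with what the structures show. In the reactant, S2 carries an isobutyl group, a terminal oxygen and O8. O8 leads to the methylene carbon C6, and C6 is attached to C3, which is triply bonded to C7. C7 bears a methyl group. In the product, S2 is attached to C7 and the chain reads C7, C3, C6 as an allene, with the methylene at its far end.

Which bonds have to change? C7-S2 forms and C6-O8 breaks. In the drawing, C3-C6 rises to a double bond, C7-C3 drops to a double bond and O8-S2 rises to a double bond. At the transition state, S2, O8, C6, C3 and C7 form a ring of five atoms.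

Does the path stop at an intermediate on its way across? The path runs in one stage, through a saddle point with a single imaginary frequency of 383i cm-1.

How long are the two reacting bonds at that saddle point? The optimised structure has 2.29 Å for C7-S2 and 1.90 Å for C6-O8 at the transition state. For comparison, the path starts from C6-O8 measuring 1.43 Å at the reactant end of the path and finishes with C7-S2 measuring 1.82 Å at the product end of the path.

How far has each bond come, and where does the saddle point lie between reactant and product? Charges are IAO charges and bond orders are Wiberg bond orders in the IAO basis, at B3LYP-D3(BJ)/def2-SVP. C7-S2 has made 44% of its change in bond order at the transition state, and C6-O8 has made 51% of its change in bond order. The two forming and breaking bonds have made 47% of their change in bond order on average; this is a central transition state.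

What has happened along the carbon chain by then? The saddle point carries a bond order of 1.40 for C3-C6 at the transition state and a bond order of 2.28 for C7-C3.

And how is charge shared between O8 and S2? The path opens with O8 with a charge of -0.57 e at the reactant end of the path and S2 with a charge of 1.22 e. The saddle point has O8 with a charge of -0.72 e at the transition state and S2 with a charge of 1.47 e.

Now the height of the pass. Unless something else is named, barriers are counted from the reactant at its lowest located minimum and given in electronic energy, in the gas phase, at ωB97M-V/def2-TZVP//B3LYP-D3(BJ)/def2-SVP. The calculation arrives at a barrier that comes to 34.5 kcal/mol in electronic energy above the reactant at its lowest located minimum at ωB97M-V/def2-TZVP//B3LYP-D3(BJ)/def2-SVP in the gas phase.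

Does a polar continuum around the molecule alter that picture? Going from the gas phase to a conductor-like polarizable continuum model of acetonitrile at B3LYP-D3(BJ)/def2-SVP, in electronic energy, lowers the barrier, counted from the reactant at its lowest located minimum, by 2.2 kcal/mol.

Where does the step end? The allenyl sulfone `C=C=C(C)S(=O)(=O)CC(C)C` lies at the close of the path, with a reaction energy that comes to -10.2 kcal/mol in electronic energy between the reactant and the product, each at its lowest located minimum at ωB97M-V/def2-TZVP//B3LYP-D3(BJ)/def2-SVP in the gas phase.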